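Read from the drawn structures, the azide `[N-:2]=[N+:3]=[N:5]Cc1ccccc1` carries a benzyl group on N5, while its other terminal nitrogen, N2, bears the formal negative charge and no substituent; N3 between them holds the formal positive charge. The partner `C[C:4]1=[CH:9]C1` is a three-membered carbocycle whose double bond joins C4, which bears a methyl group, and C9, which bears a hydrogen. The labelled reaction is `c1ccc(C[N:5]=[N+:3]=[N-:2])cc1.C[C:4]1=[CH:9]C1>>C[C@@:4]12C[C@@H:9]1[N:5](Cc1ccccc1)[N:3]=[N:2]2`.

Two bonds form: N5-C9 is a new bond, and N2-C4 closes the new ring. The substituted nitrogen is thus joined to the unsubstituted alkene carbon, and the bare nitrogen to the methyl-bearing carbon. N3-N5 drops to a single bond, as does C9-C4, which remains shared between the three-membered ring and the new heterocycle in `C[C@@:4]12C[C@@H:9]1[N:5](Cc1ccccc1)[N:3]=[N:2]2`. The reacting atoms N5, N3, N2, C4 and C9 make up a ring of five atoms at the saddle point.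

How high does this saddle point lie? And does the answer depend on the functional and the basis set applied to one and the same set of geometries? A convention has to be fixed at this point: energies are given in electronic energy at ωB97M-V/def2-TZVP//B3LYP-D3(BJ)/def2-SVP in the gas phase, unless something else is named, and a barrier is counted from the separated molecules. Under that convention the calculation finds a barrier of 14.4 kcal/mol in electronic energy above the separated molecules at ωB97M-V/def2-TZVP//B3LYP-D3(BJ)/def2-SVP in the gas phase.

This value is one of several for the same stationary points. Set side by side, with the saddle point and the minima on both sides kept as optimised at B3LYP-D3(BJ)/def2-SVP, the barrier in electronic energy above the separated molecules in the gas phase comes to 9.0 kcal/mol at B3LYP-D3(BJ)/def2-SVP, 12.6 kcal/mol at B3LYP-D3(BJ)/def2-TZVP, 9.1 kcal/mol at PBE0-D3(BJ)/def2-SVP, 12.5 kcal/mol at ωB97X-D/def2-SVP and 14.4 kcal/mol at ωB97M-V/def2-TZVP.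

Each entry can also be referred to the level at which the geometries were optimised. With the basis set exchanged and the functional kept, going from B3LYP-D3(BJ)/def2-SVP to B3LYP-D3(BJ)/def2-TZVP//B3LYP-D3(BJ)/def2-SVP, in electronic energy in the gas phase, raises the barrier, counted from the separated molecules, by 3.7 kcal/mol. With the functional exchanged and the basis set kept, going from B3LYP-D3(BJ)/def2-SVP to PBE0-D3(BJ)/def2-SVP//B3LYP-D3(BJ)/def2-SVP, in electronic energy in the gas phase, moves the barrier, counted from the separated molecules, by 0.2 kcal/mol, which counts as about the same. For the remaining functional in that same basis set, going from B3LYP-D3(BJ)/def2-SVP to ωB97X-D/def2-SVP//B3LYP-D3(BJ)/def2-SVP, in electronic energy in the gas phase, raises the barrier, counted from the separated molecules, by 3.5 kcal/mol.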